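In `C[C@@:10]12[CH:5]=[CH:3][C@@H:7]([CH2:11][CH2:8]1)[C:9](C)=[C:2]2C#N>>C[c:10]1[cH:5][cH:3][cH:7][c:9](C)[c:2]1C#N.[CH2:11]=[CH2:8]`, take the left-hand structure atom by atom. C10 carries a methyl group and has three ring neighbours: C5, C2 and C8. C2, next to it, carries the cyano group. C9, bonded to C2, carries the other methyl group, and C7, next to C9, carries a hydrogen. The drawing has two carbon-carbon double bonds, C5-C3 and C9-C2, and a two-carbon bridge of C8 and C11 joins C10 to C7.

Which bonds have to go? C10-C8 breaks and C7-C11 breaks. C11 and C8 leave as `C=C`, and the remaining carbons make up `Cc1cccc(C)c1C#N`, with both methyl groups and the cyano group still in place. The step drawn here, read from left to right, is a retro-Diels-Alder loss of an alkene from a bicyclooctadiene to an arene.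

The structures leave some questions open. How high does the saddle point stand above the reactant? Does that number move when another method is applied to the same structures, or when a continuum surrounds them? And where does the step end in energy?

A height needs a convention before it means anything: what follows is electronic energy at ωB97M-V/def2-TZVP on geometries from B3LYP-D3(BJ)/def2-SVP in the gas phase, with each barrier counted from the reactant at its lowest located minimum, wherever nothing else is named. The climb from `CC1=C(C#N)[C@]2(C)C=C[C@H]1CC2` to the saddle point comes out as a 36.4 kcal/mol barrier in electronic energy above the reactant at its lowest located minimum at ωB97M-V/def2-TZVP//B3LYP-D3(BJ)/def2-SVP in the gas phase.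

Does that figure depend on the method? Set side by side, on the geometries optimised at B3LYP-D3(BJ)/def2-SVP, the saddle point's and those of the minima on both sides, the barrier in electronic energy above the reactant at its lowest located minimum in the gas phase comes to 29.9 kcal/mol at B3LYP-D3(BJ)/def2-SVP, 27.3 kcal/mol at B3LYP-D3(BJ)/def2-TZVP, 36.0 kcal/mol at PBE0-D3(BJ)/def2-SVP, 36.9 kcal/mol at ωB97X-D/6-311+G(d,p) and 36.4 kcal/mol at ωB97M-V/def2-TZVP. Three of these figures can also be read as shifts. For the first, in electronic energy in the gas phase, the change from B3LYP-D3(BJ)/def2-SVP to B3LYP-D3(BJ)/def2-TZVP//B3LYP-D3(BJ)/def2-SVP lowers the barrier, counted from the reactant at its lowest located minimum, by 2.6 kcal/mol. For the second, in electronic energy in the gas phase, the change from B3LYP-D3(BJ)/def2-SVP to PBE0-D3(BJ)/def2-SVP//B3LYP-D3(BJ)/def2-SVP raises the barrier, counted from the reactant at its lowest located minimum, by 6.1 kcal/mol. For the third, in electronic energy in the gas phase, the change from B3LYP-D3(BJ)/def2-SVP to ωB97X-D/6-311+G(d,p)//B3LYP-D3(BJ)/def2-SVP raises the barrier, counted from the reactant at its lowest located minimum, by 7.0 kcal/mol.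

Does a surrounding continuum move the saddle point relative to the reactant? Four treatments answer this one. Going from the gas phase to a conductor-like polarizable continuum model of acetonitrile at B3LYP-D3(BJ)/def2-SVP, in electronic energy, moves the barrier, counted from the reactant at its lowest located minimum, by 0.2 kcal/mol: the two values count as about the same. Next, going from the gas phase to the SMD (solvation model based on density) continuum model of acetonitrile at B3LYP-D3(BJ)/def2-SVP, in electronic energy, moves the barrier, counted from the reactant at its lowest located minimum, by 0.4 kcal/mol: the two values count as about the same. Then, going from the gas phase to a conductor-like polarizable continuum model of toluene at B3LYP-D3(BJ)/def2-SVP, in electronic energy, moves the barrier, counted from the reactant at its lowest located minimum, by 0.1 kcal/mol: the two values count as about the same. Finally, going from the gas phase to the SMD (solvation model based on density) continuum model of toluene at B3LYP-D3(BJ)/def2-SVP, in electronic energy, moves the barrier, counted from the reactant at its lowest located minimum, by 0.6 kcal/mol: the two values count as about the same.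

Where does the step lead? One calculation arrives at a reaction energy of -3.1 kcal/mol in electronic energy between the minima at the two ends of the path at B3LYP-D3(BJ)/def2-SVP in the gas phase. The other arrives at a reaction energy of 1.4 kcal/mol in electronic energy between the minima at the two ends of the path at ωB97M-V/def2-TZVP//B3LYP-D3(BJ)/def2-SVP in the gas phase.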